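Look at the two rings in front of you, `F[C:4]1=[CH:7][CH2:6][CH:1]=[CH:2][CH2:11]1` and `Fc1cc(F)cc([C:4]2=[CH:7][CH2:6][CH:1]=[CH:2][CH2:11]2)c1`. What sits where? C4 carries the group that varies: a fluoro group in the first ring, a 3,5-difluorophenyl group in the second. C4 is joined to C11, and C11 bears H11. Across the ring, C6 bears H6. One bond forms, H6-H11, and two break, H6-C6 and C11-H11. So the group sits next to an atom that loses a bond, and not on one. The rings end as `Fc1ccccc1` and `Fc1cc(F)cc(-c2ccccc2)c1`, each beside `[H][H]`.

What would you expect from these structures alone? The forecaster reasoned that the aryl group would conjugate with the diene in the reactant, and that this conjugation would be weaker at the transition state. It reasoned that the reactant would be stabilised more than the transition state, which should push the barrier up. The fluoro group was thought to help the transition state at least as much as the reactant, and its inductive pull should ease the loss of H11 from C11. The forecaster concluded that the fluoro member would have the lower barrier, and it put a figure on the gap that it expected.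

What follows is electronic energy at ωB97M-V/def2-TZVP on geometries from B3LYP-D3(BJ)/def2-SVP in the gas phase wherever nothing else is named, with each barrier counted from the reactant at its lowest located minimum. The blind forecast that the fluoro member would have the lower barrier does not hold: the barrier in electronic energy above the reactant at its lowest located minimum at ωB97M-V/def2-TZVP//B3LYP-D3(BJ)/def2-SVP in the gas phase for the 3,5-difluorophenyl member, 49.6 kcal/mol, is lower than that for the fluoro member, 53.7 kcal/mol. Turning to the size of the gap, the blind forecast of 1.5 kcal/mol for the gap by which the fluoro member would lie below the other, both barriers taken in electronic energy above the reactant at its lowest located minimum at ωB97M-V/def2-TZVP//B3LYP-D3(BJ)/def2-SVP in the gas phase, came out 5.6 kcal/mol too large. Between the two members, the calculation finds that the barrier in electronic energy above the reactant at its lowest located minimum at ωB97M-V/def2-TZVP//B3LYP-D3(BJ)/def2-SVP in the gas phase of the 3,5-difluorophenyl member lies 4.1 kcal/mol below that of the fluoro member.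

Now to the transition states, where you will need bond orders and charges. The charges are IAO charges and the bond orders are of Wiberg's kind, in the IAO basis, at B3LYP-D3(BJ)/def2-SVP. The group stands on C4, right beside C11. The bond to ask about next is C11-H11, and then H6-C6. How far has each come in each member? At the transition state of the fluoro member, C11-H11 and H6-C6 are about equally far along. At the transition state of the 3,5-difluorophenyl member, H6-C6 and C11-H11 are about equally far along. And where do these saddle points stand on the path? The transition state is central in both members.

Now set the two members side by side. The two members are about the same in the share of its change in bond order that H6-H11 has made, the share of its change in bond order that H6-C6 has made, the share of its change in bond order that C11-H11 has made, the charge on H6, the charge on C6 and the charge on H11, all at the transition state. C11 is the atom beside the group, so what charge does it carry? The charge on C11 at the transition state of the 3,5-difluorophenyl member, -0.16 e, is more positive than that at the transition state of the fluoro member, -0.19 e.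

Where does the step end? The reaction energy in electronic energy between the separate, relaxed molecules of the two sides at ωB97M-V/def2-TZVP//B3LYP-D3(BJ)/def2-SVP in the gas phase for the 3,5-difluorophenyl member, 0.8 kcal/mol, is lower than that for the fluoro member, 2.4 kcal/mol.

Take one last look at the two barriers. The barrier in electronic energy above the reactant at its lowest located minimum at B3LYP-D3(BJ)/def2-SVP in the gas phase for the fluoro member, 50.2 kcal/mol, is higher than that for the 3,5-difluorophenyl member, 46.3 kcal/mol.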